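`C[c:6]1[n:9][n:4][n:7](-c2ccccc2F)[n:2]1`

I start with the drawing. A methyl group sits on C6. A phenyl group with a fluorine next to its point of attachment sits on N7. The tetrazole ring has five atoms. Its members run C6, N9, N4, N7, N2. The whole step as drawn is `C[c:6]1[n:9][n:4][n:7](-c2ccccc2F)[n:2]1>>C[C:6]#[N+:2][N-:7]c1ccccc1F.[N:9]#[N:4]`. As drawn, from left to right, this step is a loss of dinitrogen from a 2-substituted tetrazole to a nitrile imine. Two bonds break, C6-N9 and N7-N4. That frees N9 and N4 as dinitrogen. C6, N2 and N7 stay joined in a chain.

What would the structures alone suggest? The forecaster reasoned that the ring was aromatic. It reasoned that this stabilization would go before the triple bond of dinitrogen had formed. The forecaster expected the fluorophenyl group to conjugate with the developing anionic nitrogen and to ease the climb. The forecaster thought that dinitrogen would be extremely stable. It thought that the nitrile imine would be a high-energy dipole. With the ring lost as well, the step should be clearly uphill in electronic energy.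

Now I need numbers. Here the level is ωB97M-V/def2-TZVP//B3LYP-D3(BJ)/def2-SVP in the gas phase, energies are told in electronic energy and a barrier is measured from the reactant at its lowest located minimum, save where something else is named. For the height of the saddle point, the calculation gives a barrier of 44.0 kcal/mol at ωB97M-V/def2-TZVP//B3LYP-D3(BJ)/def2-SVP in the gas phase, in electronic energy, above the reactant at its lowest located minimum. The blind forecast of 41.0 kcal/mol for the barrier in electronic energy above the reactant at its lowest located minimum at ωB97M-V/def2-TZVP//B3LYP-D3(BJ)/def2-SVP in the gas phase proved 3.0 kcal/mol too low.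

That figure is bare electronic energy. I walk through the other kinds one at a time. Zero-point energy comes first, and with it I stand at a barrier of 40.4 kcal/mol at ωB97M-V/def2-TZVP//B3LYP-D3(BJ)/def2-SVP in the gas phase, in electronic energy with zero-point energy, above the reactant at its lowest located minimum. Enthalpy comes next, and I stand at a barrier of 41.1 kcal/mol at ωB97M-V/def2-TZVP//B3LYP-D3(BJ)/def2-SVP in the gas phase, in enthalpy, above the reactant at its lowest located minimum. I move on to free energy. The harmonic treatment gives a barrier of 39.6 kcal/mol at ωB97M-V/def2-TZVP//B3LYP-D3(BJ)/def2-SVP in the gas phase, in free energy (harmonic, 1 atm), above the reactant at its lowest located minimum. The low modes after Grimme give a barrier of 39.8 kcal/mol at ωB97M-V/def2-TZVP//B3LYP-D3(BJ)/def2-SVP in the gas phase, in free energy (low modes after Grimme, 1 atm), above the reactant at its lowest located minimum. The standard state is the pressure or concentration to which every species in a free energy is referred. I switch to the other standard state. The harmonic treatment there gives a barrier of 39.6 kcal/mol at ωB97M-V/def2-TZVP//B3LYP-D3(BJ)/def2-SVP in the gas phase, in free energy (harmonic, 1 M), above the reactant at its lowest located minimum. The low modes after Grimme there give a barrier of 39.8 kcal/mol at ωB97M-V/def2-TZVP//B3LYP-D3(BJ)/def2-SVP in the gas phase, in free energy (low modes after Grimme, 1 M), above the reactant at its lowest located minimum.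

Now the starting point of the count. The reactant is one molecule. A second count gives a barrier of 44.0 kcal/mol at ωB97M-V/def2-TZVP//B3LYP-D3(BJ)/def2-SVP in the gas phase, in electronic energy, above the minimum at the reactant end of the path.

Now where the step leads. The path has a 17.2 kcal/mol reaction energy at ωB97M-V/def2-TZVP//B3LYP-D3(BJ)/def2-SVP in the gas phase, in electronic energy, between the minima at the two ends of the path. I also have a 14.6 kcal/mol reaction energy at B3LYP-D3(BJ)/def2-SVP in the gas phase, in electronic energy, between the minima at the two ends of the path. Last I come to a 19.6 kcal/mol reaction energy at ωB97M-V/def2-TZVP//B3LYP-D3(BJ)/def2-SVP in the gas phase, in electronic energy, between the separate, relaxed molecules of the two sides. The blind forecast of 26.0 kcal/mol for the reaction energy in electronic energy between the separate, relaxed molecules of the two sides at ωB97M-V/def2-TZVP//B3LYP-D3(BJ)/def2-SVP in the gas phase proved 6.4 kcal/mol too high.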